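Bonds to make and break in `C[C:3](=[O:8])[N-:1][N+:4]#[C:9]c1ccccc1Cl>>C[c:3]1[o:8][c:9](-c2ccccc2Cl)[n:4][n:1]1`: C9-O8 forms, and no bond is drawn as breaking. The step drawn here, read from left to right, is a ring closure of an N-acyl nitrile imine to a 1,3,4-oxadiazole. Now the left side, along the chain. C3 bears a methyl group and a double bond to O8, and it is joined to N1, which has the formal minus charge. N1 is joined to N4, which has the formal plus charge and a triple bond to C9. C9 bears a phenyl ring with chlorine on the carbon next to the attachment. The right side has a five-membered ring with one oxygen and two nitrogens. Around that ring as drawn, C3-O8 drops to a single bond, N1-C3 rises to a double bond, and C9-N4 goes from triple to double.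

Open points for me: how close are O8 and C9 at the saddle point, how far has each bond moved there, does charge shift onto either end of the new bond, how high is the climb, and where does the step end?

The optimised saddle point has a C9-O8 distance of 2.30 Å at the transition state, set against a C9-O8 distance of 1.37 Å at the product end of the path. For the bonds, the bond orders are of Wiberg's kind, in the IAO basis and the charges are IAO charges, at B3LYP-D3(BJ)/def2-SVP. The new bond shows a C9-O8 bond order of 0.22 at the transition state, and C9-O8 stands at 17% of its change in bond order. Along the chain the saddle point has a C3-O8 bond order of 1.62, an N1-C3 bond order of 1.22 and a C9-N4 bond order of 2.21. Now the charges at the two ends of the new bond. C9 carries a charge of 0.10 e on C9 at the reactant end of the path and a charge of 0.19 e on C9 at the transition state. O8 carries a charge of -0.48 e on O8 at the reactant end of the path and a charge of -0.47 e on O8 at the transition state. Placing the saddle point between the two ends: the transition state is early. Any stop on the way? The path has a single stage.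

Now the energies. What follows is electronic energy at M06-2X/def2-TZVP on geometries from B3LYP-D3(BJ)/def2-SVP in the gas phase wherever nothing else is named, with each barrier counted from the reactant at its lowest located minimum. The climb comes out as an 8.1 kcal/mol barrier in electronic energy above the reactant at its lowest located minimum at M06-2X/def2-TZVP//B3LYP-D3(BJ)/def2-SVP in the gas phase. The step ends at a reaction energy of -35.5 kcal/mol in electronic energy between the separate, relaxed molecules of the two sides at M06-2X/def2-TZVP//B3LYP-D3(BJ)/def2-SVP in the gas phase.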